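`N#C[C:6]1=[CH:2]CC[CH:1]=[CH:4]1.C[C:3]#[C:8]C#N`

Cyano groups stand on C6, next to the reacting carbon C2, and on C8, itself a reacting carbon, while a methyl group stands on the reacting carbon C3: `N#C[C:6]1=[CH:2]CC[CH:1]=[CH:4]1.C[C:3]#[C:8]C#N>>C[C:3]1=[C:8](C#N)[C@H:1]2CC[C@@H:2]1[C:6](C#N)=[CH:4]2`. As drawn, from left to right, this step is a Diels-Alder reaction with an alkyne as the dienophile. The diene `N#C[C:6]1=[CH:2]CC[CH:1]=[CH:4]1` is a cyclohexa-1,3-diene with the double bonds C2-C6 and C4-C1 linked through the single bond C6-C4. Its diene termini, C1 and C2, each carry one hydrogen and are also connected through two methylene groups. The alkyne `C[C:3]#[C:8]C#N` has the triple bond C3-C8 between the methyl-bearing and the cyano-bearing carbon. Two bonds form: C2-C3 joins the methyl-bearing alkyne carbon to the terminus beside C6, and C1-C8 joins the cyano-bearing alkyne carbon to the other terminus. C6-C4 rises to a double bond, C2-C6 and C4-C1 each drop to a single bond, and C3-C8 drops to a double bond. The product `C[C:3]1=[C:8](C#N)[C@@H:1]2[CH:4]=[C:6](C#N)[C@H:2]1CC2` is bicyclic, with a new six-membered carbon ring, C1, C8, C3, C2, C6 and C4, in which C1 and C2 are bridgeheads that each keep one hydrogen. The geometries come from B3LYP-D3(BJ)/def2-SVP; the barriers, electronic energies in the gas phase, count from the separated molecules. +6.3 kcal/mol: by so much this step's barrier moves from B3LYP-D3(BJ)/def2-SVP, 15.9 kcal/mol, to ωB97M-V/def2-TZVP, 22.2 kcal/mol. In its class the 377 steps computed alike have a median move of +6.2 kcal/mol; between +4.8 kcal/mol and +8.3 kcal/mol fall eight of ten moves: this step lies inside that span. For a next step of this class computed alike, add the class's median to its barrier at B3LYP-D3(BJ)/def2-SVP and allow 2.1 kcal/mol either way for the barrier at ωB97M-V/def2-TZVP: in the class itself that held for eight of ten or more of the steps. Before anything is added, this step's two barriers stand 6.3 kcal/mol apart; the sum with the median is 22.1 kcal/mol, 0.1 kcal/mol the distance left: within the allowance. This step is itself among the 377 steps counted.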